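The 3-furyl member reacts as `C=C/[CH:4]=[CH:7]\[CH:1]=[CH:9]/[CH2:8]c1ccoc1>>C=C[CH2:4]/[CH:7]=[CH:1]\[CH:9]=[CH:8]\c1ccoc1`. The methoxymethyl member reacts as `C=C/[CH:4]=[CH:7]\[CH:1]=[CH:9]/[CH2:8]COC>>C=C[CH2:4]/[CH:7]=[CH:1]\[CH:9]=[CH:8]\COC`. As drawn, from left to right, either reaction is a [1,5]-sigmatropic hydrogen shift.

The single change between the two structures lies on C8: the 3-furyl member carries there a five-membered ring of four carbons and one oxygen, joined through a ring carbon that is not bonded to the oxygen, whereas the methoxymethyl member carries an open chain, a methylene linked through oxygen to a methyl group. The rest is common to both reactants: a chain of seven carbons with three double bonds alternating with single bonds. A terminal vinyl group holds one double bond, C7-C4 and C9-C1 are the other two, and C8 is a saturated chain end bearing H8 and one further hydrogen. In both reactions H8-C8 breaks and H8-C4 forms. C7-C4 drops to a single bond, C9-C1 drops to a single bond, C1-C7 rises to a double bond and C8-C9 rises to a double bond. The varied group is attached directly to a reacting atom, and none of its own bonds is drawn as changing. Each product has C4 as a methylene between the vinyl group and a diene running through C7, C1, C9 and C8, with the varied group on the doubly bonded chain end C8.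

The numbers compared are electronic energies at B3LYP-D3(BJ)/def2-SVP; both members' barriers are counted from the reactant at its lowest located minimum; two barriers that lie 1.0 kcal/mol or less apart count as too close to call; the geometries come from the gas phase for both media. In the gas phase the barrier is 36.4 kcal/mol for the 3-furyl member and 38.3 kcal/mol for the methoxymethyl member, a gap of 1.9 kcal/mol with the 3-furyl member as the lower. In a conductor-like polarizable continuum model of acetonitrile one finds a barrier of 37.3 kcal/mol for the 3-furyl member and of 39.4 kcal/mol for the methoxymethyl member, a gap of 2.1 kcal/mol with the 3-furyl member as the lower. The change from the gas phase to the conductor-like model of acetonitrile moves the 3-furyl member's barrier by +0.9 kcal/mol and the methoxymethyl member's by +1.1 kcal/mol; with its sign, as the methoxymethyl member's barrier less the 3-furyl member's, the gap reads +1.9 kcal/mol and then +2.1 kcal/mol: a move of 0.2 kcal/mol. Taking the counted pairs of the class together, 243 pairs of 139 reactions, a single barrier moves by a median of 0.6 kcal/mol, the gap of a pair by a median of 0.1 kcal/mol, signs left aside; eight of ten gaps stay within 0.4 kcal/mol; the order that is called in the gas phase, in 113 pairs, stands in the conductor-like model of acetonitrile in 105, is turned round in none and is too close to call in 8; this pair is among those counted. When a further pair of the class is taken up, the gap in the gas phase stands for the gap in the conductor-like model of acetonitrile, give or take 0.4 kcal/mol in eight cases of ten; a single barrier is another matter: its median move, 0.6 kcal/mol, is at least twice the gap's, 0.1 kcal/mol; these numbers are on the change of medium alone, not on how true the continuum model is. This pair's own move of the gap, 0.2 kcal/mol, lies within the 0.4 kcal/mol that covers eight cases of ten; the pair's order holds: the 3-furyl member has the lower barrier in the gas phase and in the conductor-like model of acetonitrile.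

How often such an estimate holds was counted on some computed cases of the class; for further cases it may hold less often.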